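`C[c:5]1[n:3][n:2][cH:10][n:8][n:1]1.CC(C)(C)[C:7]#[CH:4]>>CC(C)(C)[C:7]1=[CH:4][C@@:5]2(C)[N:3]=[N:2][C@@H:10]1[N:8]=[N:1]2`

`C[c:5]1[n:3][n:2][cH:10][n:8][n:1]1.COB(OC)[C:7]#[CH:4]>>COB(OC)[C:7]1=[CH:4][C@:5]2(C)[N:3]=[N:2][C@H:10]1[N:8]=[N:1]2`

One class holds both reactions shown: taken from left to right as drawn, either one is a Diels-Alder reaction of an azine with an alkyne.

Both reactions start from the same azine, a six-membered ring with four nitrogen atoms and one methyl group. The methyl group stands on C5 and a hydrogen on C10; C5 is linked to C10 by way of N3 and N2 and by way of N1 and N8. The second molecule on each left-hand side is an alkyne with C7 triple-bonded to C4 and a hydrogen on C4. In the tert-butyl member C7 carries the tert-butyl group, and in the dimethoxyboryl member it carries the dimethoxyboryl group, bound through boron. The right-hand side of each reaction is a single molecule. Two bonds are new there: C5-C4 and C10-C7 form. No link between two atoms is gone. N1-N8 and N3-N2 rise to double bonds; C5-N1, C5-N3, N8-C10 and N2-C10 drop to single bonds; C4-C7 drops to a double bond. C5 and C10 are now joined by three bridges of two atoms each: N3 and N2, N1 and N8, C4 and C7. The one group that differs between the members sits directly on C7 on both sides, an atom whose bonds change.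

A reaction energy is, for both members, the difference between the separate, relaxed molecules of the two sides, left-hand side subtracted from right-hand side; what is compared throughout is the electronic reaction energy at B3LYP-D3(BJ)/def2-SVP; which member has the lower, that is the more negative, reaction energy is said only for differences above 1.0 kcal/mol; reactants and products keep their gas-phase structures, and the solvent model is applied to these in a single-point calculation.

Taken in the gas phase, the reaction energy is -40.6 kcal/mol in the tert-butyl member's case and -37.5 kcal/mol in the dimethoxyboryl member's; the difference comes to 3.1 kcal/mol, and the lower value belongs to the tert-butyl member.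

The reaction energies in a conductor-like polarizable continuum model of toluene are -38.7 kcal/mol (the tert-butyl member) and -35.2 kcal/mol (the dimethoxyboryl member); the tert-butyl member's reaction energy is the lower of the two, by 3.5 kcal/mol.

On paper, the dimethoxyboryl member's reaction forwards and the tert-butyl member's backwards add up to an exchange, whose energy is the dimethoxyboryl member's reaction energy less the tert-butyl member's.

On going from the gas phase to the conductor-like model of toluene the reaction energy of the tert-butyl member shifts by +1.9 kcal/mol, the one of the dimethoxyboryl member by +2.3 kcal/mol; the difference was +3.1 kcal/mol and becomes +3.5 kcal/mol: a change of 0.4 kcal/mol.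

From 84 reactions of this class 100 pairs were formed and counted: this change of medium shifts a reaction energy by 1.9 kcal/mol and the difference within a pair by 0.2 kcal/mol, median sizes; in eight pairs out of ten the difference changes by at most 0.4 kcal/mol; a lower member can be named in the gas phase in 82 pairs: in the conductor-like model of toluene the same member is lower in 78, the other in none, and the call is too close in 4; this pair was itself counted for the class.

If a pair is a new one of this class, the difference in the gas phase is kept as the estimate in the conductor-like model of toluene, with 0.4 kcal/mol either way covering eight cases out of ten; of the 82 ranked pairs the ranking survives in 78; single reaction energies are shifted at least twice as much, 1.9 kcal/mol against 0.2 kcal/mol in the median; the accuracy of the continuum model is not what these counts test.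

The rule, applied to this pair, misses by 0.4 kcal/mol, within the 0.4 kcal/mol allowed; the tert-butyl member stays the lower member, in the gas phase and in the conductor-like model of toluene.

How often such an estimate holds was counted on some computed cases of the class; for further cases it may hold less often.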